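Look at the groups around the reacting carbons in `CN(C)C(=O)[C:3](=[O:5])[CH2:2][SiH:4](C)C>>CN(C)C(=O)[C:3]([O:5][SiH:4](C)C)=[CH2:2]`: C3 is a ketone carbon, double-bonded to O5, with a dimethylamide group on one side and the methylene carbon C2 on the other, and C2 carries two hydrogens and the silicon atom Si4. The step drawn here, read from left to right, is a 1,3-shift of a silyl group from carbon to oxygen.

The reactant is an open chain with two carbonyl groups on neighbouring carbons: the ketone at C3 and, right beside it, the amide carbonyl, whose nitrogen bears two methyl groups. Si4 bears one hydrogen and two methyl groups, and its remaining bond goes to C2. O5 has its double bond to C3 and is attached to nothing else. Reading along the chain gives Si4, C2, C3, O5, with the silicon and the oxygen at the two ends of that four-atom stretch.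

Four bonds change along this stretch. The Si4-O5 bond forms and the Si4-C2 bond breaks. C2-C3 rises to a double bond, and C3-O5 drops to a single bond. In the product, C3 carries a silyloxy group through O5 and a double bond to C2, which is now a methylene end with its two hydrogens. The amide group stays on C3, drawn alike on both sides. The silicon keeps its hydrogen and its two methyl groups. Neither molecule has a ring, neither carries a formal charge, and the two are isomers.

Electronic energies in the gas phase, barriers from the reactant at its lowest located minimum; both levels on geometries from B3LYP-D3(BJ)/def2-SVP. Between B3LYP/def2-SVP and B3LYP-D3(BJ)/def2-SVP this step's barrier moves by +0.9 kcal/mol: from 36.1 kcal/mol to 37.0 kcal/mol. That move has a median of +1.0 kcal/mol in its class (118 steps computed alike) and runs from -0.1 kcal/mol to +1.7 kcal/mol in eight of ten: this step lies inside that span. The barrier at B3LYP/def2-SVP with the class's median added came within 1.1 kcal/mol of the barrier at B3LYP-D3(BJ)/def2-SVP in eight of ten or more of these steps: allow for as much on a next step of the class. For this step too the sum came within the allowance: 37.1 kcal/mol, 0.1 kcal/mol from its barrier at B3LYP-D3(BJ)/def2-SVP; with nothing added the two barriers lie 0.9 kcal/mol apart; this step is one of the 118 steps counted.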